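`C[N+:9](C)([CH2:7][CH3:3])[CH-:1]c1ccco1`

Start at C1: it carries one hydrogen, N9 and a furan ring, joined through the ring carbon next to the oxygen, and it bears the formal negative charge. Its neighbour N9 bears the formal positive charge and carries two methyl groups beside C1 and an ethyl group. That ethyl group is bonded to N9 through C7, which has two hydrogens; its end carbon, C3, has three hydrogens, and H3 is one of them. The step as drawn: `C[N+:9](C)([CH2:7][CH3:3])[CH-:1]c1ccco1>>[CH2:3]=[CH2:7].C[N:9](C)[CH2:1]c1ccco1`. The step drawn here, read from left to right, is an alpha',beta elimination of a free ammonium ylide over five centres, the ylide carbon taking the beta hydrogen, giving an alkene and a tertiary amine. Now the bonds, for my own later use. H3 passes from C3 to C1: the H3-C1 bond forms and the H3-C3 bond breaks. The C7-N9 bond breaks too, leaving N9 neutral with three carbon partners: C1 and the two methyl carbons. C1 ends up neutral in the amine, with two hydrogens, the former H3 being the new one, beside N9 and the furan ring. C3 and C7 leave as ethene, each with two hydrogens, and C3-C7 rises to a double bond. Nothing was optimised in a solvent model: the gas-phase geometries are kept, and the energy in such a model is computed on them as they are; the barriers told here are electronic energies, all at B3LYP-D3(BJ)/def2-SVP; barriers are heights above the reactant at its lowest located minimum. For this step a barrier of 16.5 kcal/mol in a conductor-like polarizable continuum model of acetonitrile stands beside one of 18.1 kcal/mol in the SMD (solvation model based on density) continuum model of acetonitrile, and the shift is +1.6 kcal/mol. Looking at all 35 counted steps of this class, the median shift of the barrier is +1.5 kcal/mol; eight of ten lie between +1.0 kcal/mol and +1.7 kcal/mol; this step belongs to those counted and lies within that span. When a further step of the class is taken up, the barrier in the SMD model of acetonitrile is estimated as the one in the conductor-like model of acetonitrile plus 1.5 kcal/mol; the margin on that is 0.5 kcal/mol (so far does the span reach from its median); the margin is on the shift alone, not on how true either model is. Worked through for this step, 16.5 kcal/mol plus 1.5 kcal/mol equals 18.0 kcal/mol; the barrier computed in the SMD model of acetonitrile is 18.1 kcal/mol; the two lie 0.1 kcal/mol apart, inside the margin; had nothing been added, 1.6 kcal/mol would lie between the two. On the same geometries the more reliable ωB97M-V/def2-TZVP puts this step's gas-phase barrier 10.8 kcal/mol higher than B3LYP-D3(BJ)/def2-SVP does.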